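In `Cc1ccc([N:3]=[N+:9]=[N-:1])cc1` the aryl ring with its methyl group sits on N3, and N1 carries no substituent at the end of the azide. In `CO[C:2]#[CH:5]` the methoxy group sits on C2 and a hydrogen on C5. The reaction as drawn is `Cc1ccc([N:3]=[N+:9]=[N-:1])cc1.CO[C:2]#[CH:5]>>CO[c:2]1[n:1][n:9][n:3](-c2ccc(C)cc2)[cH:5]1`. As drawn, from left to right, this step is a 1,3-dipolar cycloaddition of an azide to an alkyne. Two bonds form, N3-C5 and N1-C2.

How high should the climb be, judging from these structures alone? The forecaster reasoned that the methoxy group on C2 would raise the occupied frontier orbital of the alkyne. It reasoned that the azide would be modestly electron-poor at N1, and that this pairing would lower the barrier against an unsubstituted alkyne. The forecaster judged that N1 bonding to C2 would be the less favourable polarity match, so the barrier should sit a little above what the best match would give.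

And how much energy should the step release? The forecaster argued that turning two pi bonds into two sigma bonds and gaining the new ring should make the step strongly exothermic. The methoxy group should change this only slightly.

So how high is the barrier? Here the level is ωB97M-V/def2-TZVP//B3LYP-D3(BJ)/def2-SVP in the gas phase, energies are told in electronic energy and a barrier is measured from the separated molecules, save where something else is named. The calculation gives a barrier of 22.3 kcal/mol in electronic energy above the separated molecules at ωB97M-V/def2-TZVP//B3LYP-D3(BJ)/def2-SVP in the gas phase. The blind forecast of 24.0 kcal/mol for the barrier in electronic energy above the separated molecules at ωB97M-V/def2-TZVP//B3LYP-D3(BJ)/def2-SVP in the gas phase came out 1.7 kcal/mol too high, which counts as a hit.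

What becomes of that number in other kinds of energy? Next comes a barrier of 22.9 kcal/mol in electronic energy with zero-point energy above the separated molecules at ωB97M-V/def2-TZVP//B3LYP-D3(BJ)/def2-SVP in the gas phase. Enthalpy brings a barrier of 22.6 kcal/mol in enthalpy above the separated molecules at ωB97M-V/def2-TZVP//B3LYP-D3(BJ)/def2-SVP in the gas phase. The step to free energy brings a barrier of 34.7 kcal/mol in free energy (harmonic, 1 atm) above the separated molecules at ωB97M-V/def2-TZVP//B3LYP-D3(BJ)/def2-SVP in the gas phase.

The treatment of low modes after Grimme gives each vibration an entropy between that of a harmonic oscillator and that of a free rotor, closer to the rotor the softer the vibration, while zero-point energy and enthalpy stay harmonic. With that treatment the saddle point stands at a barrier of 35.9 kcal/mol in free energy (low modes after Grimme, 1 atm) above the separated molecules at ωB97M-V/def2-TZVP//B3LYP-D3(BJ)/def2-SVP in the gas phase.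

What does the standard state do? A change of standard state brings a barrier of 32.8 kcal/mol in free energy (harmonic, 1 M) above the separated molecules at ωB97M-V/def2-TZVP//B3LYP-D3(BJ)/def2-SVP in the gas phase. The same change with the low modes treated after Grimme brings a barrier of 34.0 kcal/mol in free energy (low modes after Grimme, 1 M) above the separated molecules at ωB97M-V/def2-TZVP//B3LYP-D3(BJ)/def2-SVP in the gas phase.

From where else can the count start? The other zero is the complex of the two partners. From that complex the calculation has a barrier of 25.7 kcal/mol in electronic energy above the complex of the two partners at ωB97M-V/def2-TZVP//B3LYP-D3(BJ)/def2-SVP in the gas phase. The same zero gives a barrier of 29.0 kcal/mol in free energy (harmonic, 1 atm) above the complex of the two partners at ωB97M-V/def2-TZVP//B3LYP-D3(BJ)/def2-SVP in the gas phase, and the low modes after Grimme give a barrier of 27.6 kcal/mol in free energy (low modes after Grimme, 1 atm) above the complex of the two partners at ωB97M-V/def2-TZVP//B3LYP-D3(BJ)/def2-SVP in the gas phase.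

How far apart do the two zeros lie? Counted from the complex of the two partners the barrier in electronic energy at B3LYP-D3(BJ)/def2-SVP in the gas phase is 5.1 kcal/mol higher than counted from the separated molecules. One caution: in a basis of this size each partner borrows the other's basis functions once the two are close, which lowers the complex and the transition state by a few kcal/mol against the separated molecules (basis-set superposition).

Where does the step lead? The step has a reaction energy that comes to -74.2 kcal/mol in electronic energy between the minima at the two ends of the path at B3LYP-D3(BJ)/def2-SVP in the gas phase. It also has a reaction energy that comes to -76.6 kcal/mol in electronic energy between the minima at the two ends of the path at ωB97M-V/def2-TZVP//B3LYP-D3(BJ)/def2-SVP in the gas phase. Finally comes a reaction energy that comes to -80.1 kcal/mol in electronic energy between the separate, relaxed molecules of the two sides at ωB97M-V/def2-TZVP//B3LYP-D3(BJ)/def2-SVP in the gas phase. The blind forecast of -62.0 kcal/mol for the reaction energy in electronic energy between the separate, relaxed molecules of the two sides at ωB97M-V/def2-TZVP//B3LYP-D3(BJ)/def2-SVP in the gas phase came out 18.1 kcal/mol too high.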